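I start with what is drawn. The reactant `O=[CH:7][CH2:2][O:3][CH2:8][CH3:4]` is an ether. O3 carries an ethyl group on one side, C8 and then C4, and C4 holds H4. On the other side O3 carries the methylene C2, and C2 is joined to the aldehyde carbon C7.

The products are `[CH2:4]=[CH2:8]`, `O=[CH2:7]` and `[O:3]=[CH2:2]`. One molecule gives three fragments. I go through the bonds. C4-H4 breaks. C7-H4 forms. The hydrogen moves from the methyl end to the aldehyde carbon. C8-O3 breaks, and the ethyl carbons leave as the alkene. C2-C7 breaks, and the aldehyde carbon leaves with its new hydrogen. C4-C8 rises to a double bond. O3-C2 rises to a double bond.

I count the atoms involved: C7, H4, C4, C8, O3, C2. At the saddle point these reacting atoms form a ring of six atoms.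

Three bonds break and one forms. How high is the barrier for that? And how much does the number move when the level changes, with the same set of geometries underneath? I need a convention now: the level is B3LYP-D3(BJ)/def2-SVP in the gas phase and the energies are given in electronic energy, unless something else is named; a barrier is counted from the minimum at the reactant end of the path.

I take the barriers in turn, the geometry's own level at the start. The calculation gives a barrier in electronic energy above the minimum at the reactant end of the path at B3LYP-D3(BJ)/def2-SVP in the gas phase that comes to 82.3 kcal/mol. Next comes the level that differs only by the missing dispersion term. For it the calculation gives a barrier in electronic energy above the minimum at the reactant end of the path at B3LYP/def2-SVP//B3LYP-D3(BJ)/def2-SVP in the gas phase that comes to 83.3 kcal/mol. Then the remaining level, again as a single point. Here the calculation gives a barrier in electronic energy above the minimum at the reactant end of the path at ωB97M-V/def2-TZVP//B3LYP-D3(BJ)/def2-SVP in the gas phase that comes to 90.4 kcal/mol.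

Now the reaction energies, in the same order of levels. The calculation gives a 35.8 kcal/mol reaction energy in electronic energy between the minima at the two ends of the path at B3LYP-D3(BJ)/def2-SVP in the gas phase. Then it gives a 34.9 kcal/mol reaction energy in electronic energy between the minima at the two ends of the path at B3LYP/def2-SVP//B3LYP-D3(BJ)/def2-SVP in the gas phase. And then a 36.5 kcal/mol reaction energy in electronic energy between the minima at the two ends of the path at ωB97M-V/def2-TZVP//B3LYP-D3(BJ)/def2-SVP in the gas phase.

What is the shift against the geometry's own level? By the calculation, in electronic energy in the gas phase, the change from B3LYP-D3(BJ)/def2-SVP to ωB97M-V/def2-TZVP//B3LYP-D3(BJ)/def2-SVP raises the barrier, counted from the minimum at the reactant end of the path, by 8.1 kcal/mol.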